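Which bonds have to be made and broken in `C[SiH:1](C)[O:8]/[C:2](C(F)(F)F)=[CH:7]\[C:9](C1CC1)=[O:6]>>C[SiH:1](C)[O:6]/[C:9](C1CC1)=[CH:7]\[C:2](C(F)(F)F)=[O:8]`? One bond forms, O6-Si1, and one bond breaks, O8-Si1. The silicon atom lets go of one oxygen and takes up the other, and no other atom changes its partner anywhere in the molecule.

What does the chain between the two oxygens have to do? Set the two drawings side by side. C9-C7 rises to a double bond and C2-O8 rises to a double bond. O6-C9 drops to a single bond and C7-C2 drops to a single bond. In the reactant O6 is the carbonyl oxygen and O8 carries the silicon. In the product O8 is the carbonyl oxygen and O6 carries the silicon.

Which groups stay where they are? Si1 keeps its two methyl groups and its hydrogen on both sides of the arrow. C2 keeps the trifluoromethyl group, C9 keeps the cyclopropyl group, and C7 keeps its hydrogen. The cyclopropyl group is a three-membered ring, and none of its bonds stands among those that change.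

Are the two ends the same molecule? They are different molecules. In the reactant the silicon-bearing oxygen stands on the carbon with the trifluoromethyl group, and in the product it stands on the carbon with the cyclopropyl group.

How does Si1 get from O8 to O6? No second molecule enters the step. O8 and O6 are linked through three carbons, C2, C7 and C9. As drawn, O8 and C9 stand on the same side of the C7-C2 double bond in the reactant, and O6 and C2 stand on the same side of the C9-C7 double bond in the product.

How high is the pass between these two structures?

Energies are electronic, at B3LYP-D3(BJ)/def2-SVP; the barrier is counted from the minimum at the reactant end of the path; each number in a solvent rests on single points at the gas-phase geometries and is set against the gas phase; 0.5 kcal/mol or less counts as about the same. For this step the calculation finds a barrier of 8.5 kcal/mol in the gas phase.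

Acetonitrile lowers the barrier by 0.4 kcal/mol in the conductor-like model and lowers it by 0.8 kcal/mol in SMD: the first counts as about the same as in the gas phase.

Toluene lowers the barrier by 0.2 kcal/mol in the conductor-like model and lowers it by 0.3 kcal/mol in SMD: both count as about the same as in the gas phase.

In the conductor-like model the barrier comes out about the same in acetonitrile and in toluene: 0.2 kcal/mol apart.

The charges are IAO charges. The labelled atoms are the silicon Si1, the oxygens O6 and O8 and the carbons C2, C7 and C9: O6-Si1 forms, O8-Si1 breaks, C9-C7 and C2-O8 each rise to a double bond, and O6-C9 and C7-C2 each drop to a single bond. At the transition state the labelled atoms bear about as much charge, signs aside, as at the reactant end of the path. In every 100 steps computed alike whose labelled atoms bear about as much charge, signs aside, at the transition state, acetonitrile in the conductor-like model lowers the barrier in 55, raises it in 12 and leaves it about the same in 33: this step belongs to the 33 with about the same barrier; in SMD acetonitrile lowers this step's barrier.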